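`CS(=O)(=O)[N:1]=[N+:5]=[N-:6].[CH2:8]=[CH2:7]`

The forecaster thought at once of the methanesulfonyl group on N1 when it saw `CS(=O)(=O)[N:1]=[N+:5]=[N-:6].[CH2:8]=[CH2:7]>>CS(=O)(=O)[N:1]1[N:5]=[N:6][CH2:7][CH2:8]1`. As drawn, from left to right, this step is a 1,3-dipolar cycloaddition of an azide to an alkene. Partner A is `CS(=O)(=O)[N:1]=[N+:5]=[N-:6]`, which bears N1, N5 and N6, and partner B is `[CH2:8]=[CH2:7]`, which bears C7 and C8.

What can be read off the drawing alone? Two bonds must form, N1-C8 and N6-C7, and the product holds a ring of five atoms: N1, N5, N6, C7 and C8. N1-N5 drops to a single bond, and C8-C7 drops to a single bond. Everything past that has to be reasoned or computed.

How high should the climb be? The forecaster reasoned that the methanesulfonyl group would pull down the empty orbital of the azide unit. It reasoned that electrons would then pass mainly from the filled pi orbital of the alkene into that vacant orbital. The forecaster expected this azide to react more readily with a plain alkene than an alkyl azide would, and it expected a barrier somewhat below the alkyl case.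

What about the two new bonds, which need not be equal in length? The forecaster reasoned that the vacant orbital would have its largest lobe on the terminal atom N6. It expected N1 to be held back by conjugation into the sulfonyl group. The forecaster expected N6-C7 to be the shorter of the two at the transition state, and it expected N1-C8 to stay the longer.

Where on the path should the transition state lie? The forecaster reasoned that a strongly exothermic step should have a transition state that is not late. The forecaster judged it to be central, since both forming bonds should still lie well beyond single-bond length.

Each of these claims needs its own test, and the calculation supplies one at a time. Is there one saddle point on the way, or are there several? The path has a single stage, and its transition state carries a single imaginary frequency of 391i cm-1.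

How far apart are the atoms that must bond there? Take N1-C8: the optimised structure has an N1-C8 distance of 2.16 Å at the transition state. The forecast of 2.30 Å for N1-C8 came out 0.14 Å too long, which counts as a hit. At the other end of the azide unit, the same structure has an N6-C7 distance of 2.15 Å. The forecast of 2.12 Å for N6-C7 came out 0.03 Å too short, which counts as a hit. For scale, one needs the finished bonds, and the calculation has an N1-C8 distance of 1.48 Å at the product end of the path and an N6-C7 distance of 1.48 Å.

What does reaching that geometry cost? The setting, unless another is named: electronic energy, M06-2X/def2-TZVP//B3LYP-D3(BJ)/def2-SVP, the gas phase, with a barrier measured from the separated molecules. The two ends of the step stand apart by a -28.8 kcal/mol reaction energy at M06-2X/def2-TZVP//B3LYP-D3(BJ)/def2-SVP in the gas phase, in electronic energy, between the separate, relaxed molecules of the two sides. The price of the shape has to be asked for each molecule separately. It takes 24.2 kcal/mol of electronic energy to distort partner A into its transition-state shape at B3LYP-D3(BJ)/def2-SVP in the gas phase. The second molecule calls for 4.9 kcal/mol of electronic energy to distort partner B into its transition-state shape at B3LYP-D3(BJ)/def2-SVP in the gas phase. What comes back once the two meet? The calculation puts there an electronic interaction energy of -16.6 kcal/mol between the two distorted partners at the transition state at B3LYP-D3(BJ)/def2-SVP in the gas phase. The 24.2 kcal/mol of electronic energy to distort partner A, the 4.9 kcal/mol of electronic energy to distort partner B and the electronic interaction energy of -16.6 kcal/mol between them add up to the barrier of 12.5 kcal/mol in electronic energy above the separated molecules at B3LYP-D3(BJ)/def2-SVP in the gas phase. The climb to the transition state comes out as a barrier of 20.5 kcal/mol at M06-2X/def2-TZVP//B3LYP-D3(BJ)/def2-SVP in the gas phase, in electronic energy, above the separated molecules. The blind forecast of 17.0 kcal/mol for the barrier in electronic energy above the separated molecules at M06-2X/def2-TZVP//B3LYP-D3(BJ)/def2-SVP in the gas phase came out 3.5 kcal/mol too low.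

Distances alone leave open how much bonding has taken place, and that has to be asked separately. By bond order is meant the Wiberg bond order in the IAO basis, by charge the IAO charge, at B3LYP-D3(BJ)/def2-SVP. The new bonds show an N1-C8 bond order of 0.32 at the transition state and an N6-C7 bond order of 0.37. The bonds of the azide unit and the alkene carry an N1-N5 bond order of 1.36, a C8-C7 bond order of 1.59 and an N5-N6 bond order of 2.15. How far have the new bonds come? N1-C8 has covered 33% of the way to its product bond order, and N6-C7 has covered 37% of the way to its product bond order. On average the two forming bonds stand at 35% of their change in bond order. The step has a synchronicity of 0.94 at the transition state.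

Where on the path does this place the transition state? The blind forecast that the transition state would be central does not hold: this is an early transition state.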